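`F/[CH:8]=[CH:7]/[CH:4]=[CH2:6].Fc1cccc([CH:1]=[O:3])c1`

The ring of atoms in which the bonds change at the saddle point has six members, C1, O3, C6, C4, C7 and C8, in the reaction `F/[CH:8]=[CH:7]/[CH:4]=[CH2:6].Fc1cccc([CH:1]=[O:3])c1>>Fc1cccc([C@@H:1]2[C@H:8](F)[CH:7]=[CH:4][CH2:6][O:3]2)c1`. As drawn, from left to right, this step is a hetero-Diels-Alder reaction of a diene with a heterodienophile.

Start with the diene `[CH2:6]=[CH:4]/[CH:7]=[CH:8]/F`: its fluorine stands on C8, and its other end, C6, is a methylene end. The partner `[O:3]=[CH:1]c1cccc(F)c1` brings the aldehyde group, C1 double-bonded to O3, on a benzene ring that carries a fluorine of its own. Two bonds form: C8-C1 joins the fluorine-bearing carbon to the aldehyde carbon, and C6-O3 joins the methylene end to the oxygen. C1-O3 drops to a single bond, C8-C7 and C4-C6 each drop to a single bond, and C7-C4 rises to a double bond. The product `Fc1cccc([C@H:1]2[O:3][CH2:6][CH:4]=[CH:7][C@H:8]2F)c1` is a six-membered ring with one oxygen in it, a double bond between C7 and C4, fluorine on C8 and the fluorinated benzene ring on C1.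

The saddle point, an endo one, and the minima on both sides were optimised at B3LYP-D3(BJ)/def2-SVP. B3LYP/6-31G(d) and M06-2X/6-31G(d) enter as single points on those structures. How high is the barrier to joining these two molecules? How far does that figure differ from one level to the next? And what energy separates the two sides of the reaction?

Here the level is B3LYP-D3(BJ)/def2-SVP in the gas phase, energies are told in electronic energy and a barrier is measured from the separated molecules, save where something else is named. Take the two single-point levels in turn. With B3LYP-D3(BJ)/def2-SVP as the reference, B3LYP/6-31G(d)//B3LYP-D3(BJ)/def2-SVP gives a barrier, counted from the separated molecules, that is 8.8 kcal/mol higher, in electronic energy in the gas phase. Turning to the other one, with B3LYP-D3(BJ)/def2-SVP as the reference, M06-2X/6-31G(d)//B3LYP-D3(BJ)/def2-SVP gives a barrier, counted from the separated molecules, that is 1.5 kcal/mol higher, in electronic energy in the gas phase.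

Now the barriers themselves. The step has to clear a barrier of 19.7 kcal/mol at B3LYP-D3(BJ)/def2-SVP in the gas phase, in electronic energy, above the separated molecules. The first single-point level has a barrier of 28.5 kcal/mol at B3LYP/6-31G(d)//B3LYP-D3(BJ)/def2-SVP in the gas phase, in electronic energy, above the separated molecules. The second single-point level has a barrier of 21.2 kcal/mol at M06-2X/6-31G(d)//B3LYP-D3(BJ)/def2-SVP in the gas phase, in electronic energy, above the separated molecules.

What remains is the energy between the two starting molecules and the ring. The calculation finds a reaction energy of -21.0 kcal/mol at B3LYP-D3(BJ)/def2-SVP in the gas phase, in electronic energy, between the separate, relaxed molecules of the two sides. The first single-point level has a reaction energy of -14.3 kcal/mol at B3LYP/6-31G(d)//B3LYP-D3(BJ)/def2-SVP in the gas phase, in electronic energy, between the separate, relaxed molecules of the two sides. The second has a reaction energy of -28.0 kcal/mol at M06-2X/6-31G(d)//B3LYP-D3(BJ)/def2-SVP in the gas phase, in electronic energy, between the separate, relaxed molecules of the two sides.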